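How high is the barrier for this azide adding to the bromoalkyne, and how much does that number depend on the level of theory?

Start with what the drawing tells you: `COc1ccccc1[N:3]=[N+:4]=[N-:5].C[C:2]#[C:6]Br>>COc1ccccc1-[n:3]1[n:4][n:5][c:2](C)[c:6]1Br`. N3 of the azide carries a phenyl ring, and that ring has a methoxy group on the carbon next to the one bonded to N3. On the alkyne, C6 carries the bromine and C2 carries the methyl group, and a triple bond joins these two carbons as drawn. Two new bonds have to form, N3-C6 and N5-C2, and they tie the two ends of the azide to the two alkyne carbons. The product is drawn with a five-membered ring of three nitrogens and two carbons. In that ring the aryl group stands on N3, the bromine on C6 and the methyl group on C2.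

That leaves some open questions. How high is the saddle point between these two molecules? What is the energy of the whole step? And what do both numbers become when the basis set changes, then the functional, then both?

The saddle point and the minima on both sides were optimised at B3LYP-D3(BJ)/def2-SVP, and each other level below is a single point on those geometries. Barriers are counted from the separated molecules; unless something else is named they are given in electronic energy, in the gas phase, at B3LYP-D3(BJ)/def2-SVP. On that footing the calculation gives a barrier of 14.7 kcal/mol in electronic energy above the separated molecules at B3LYP-D3(BJ)/def2-SVP in the gas phase. For the whole step it finds a -71.3 kcal/mol reaction energy in electronic energy between the separate, relaxed molecules of the two sides at B3LYP-D3(BJ)/def2-SVP in the gas phase.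

Now keep the functional and change the basis set. The single point with the new basis set gives a barrier of 17.4 kcal/mol in electronic energy above the separated molecules at B3LYP-D3(BJ)/def2-TZVP//B3LYP-D3(BJ)/def2-SVP in the gas phase, alongside a -65.5 kcal/mol reaction energy in electronic energy between the separate, relaxed molecules of the two sides at B3LYP-D3(BJ)/def2-TZVP//B3LYP-D3(BJ)/def2-SVP in the gas phase. Set against B3LYP-D3(BJ)/def2-SVP, B3LYP-D3(BJ)/def2-TZVP//B3LYP-D3(BJ)/def2-SVP raises the barrier, counted from the separated molecules, by 2.7 kcal/mol, both in electronic energy in the gas phase.

Next, return to the original basis set and change the functional. Here the calculation arrives at a barrier of 15.3 kcal/mol in electronic energy above the separated molecules at PBE0-D3(BJ)/def2-SVP//B3LYP-D3(BJ)/def2-SVP in the gas phase, alongside a -79.3 kcal/mol reaction energy in electronic energy between the separate, relaxed molecules of the two sides at PBE0-D3(BJ)/def2-SVP//B3LYP-D3(BJ)/def2-SVP in the gas phase. Set against B3LYP-D3(BJ)/def2-SVP, PBE0-D3(BJ)/def2-SVP//B3LYP-D3(BJ)/def2-SVP moves the barrier, counted from the separated molecules, by 0.5 kcal/mol, which counts as about the same, both in electronic energy in the gas phase.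

The remaining case exchanges both the functional and the basis set. That single point yields a barrier of 17.5 kcal/mol in electronic energy above the separated molecules at PBE0-D3(BJ)/def2-TZVP//B3LYP-D3(BJ)/def2-SVP in the gas phase, alongside a -75.0 kcal/mol reaction energy in electronic energy between the separate, relaxed molecules of the two sides at PBE0-D3(BJ)/def2-TZVP//B3LYP-D3(BJ)/def2-SVP in the gas phase. Set against B3LYP-D3(BJ)/def2-SVP, PBE0-D3(BJ)/def2-TZVP//B3LYP-D3(BJ)/def2-SVP raises the barrier, counted from the separated molecules, by 2.7 kcal/mol, both in electronic energy in the gas phase.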